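The forecaster could see the structures, the bonds that change, the level, the medium and what was asked; no number of the calculation was open to it. The reaction as drawn is `CNc1ncnc2c1ncn2[C@H]1[C@H](O)[C@H]([NH2+:2][C@](C)([O-:10])Oc2ccccc2)[C@@H](C(=O)NC)O1.[O:3]=[c:8]1[nH:9]cccc1>>c12n(cnc2c(NC)ncn1)[C@@H]1O[C@@H]([C@@H]([NH:2][C@@](C)(Oc2ccccc2)[OH:10])[C@H]1O)C(=O)NC.c1c[n:9][c:8]([OH:3])cc1`. The step is a proton relay through 2-pyridone that turns a zwitterionic tetrahedral adduct into the neutral one. On the left, the substrate has a tetrahedral carbon that bears a methyl group, a phenoxy group, O10 with a negative formal charge and N2 with a positive formal charge. N2 also stands on the sugar ring and carries H2. The pyridone is a six-membered ring. It carries H9 on N9 and O3 on C8. Two bonds form, O10-H9 and H2-O3, and two break, N2-H2 and N9-H9. O3-C8 drops to a single bond. On the right, O10 belongs to a hydroxyl group, N2 is neutral, and the ring of the second product carries its hydroxyl group on C8.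

The forecaster reasoned that the charge separation in the substrate would be very costly in the gas phase. The phenoxy group was thought to temper the alkoxide too slightly to matter. The forecaster concluded that neutralising the two charges should be strongly favourable, even after paying for what it mistook for the less favourable tautomer of the pyridone; in the gas phase the hydroxy form is in fact slightly the more stable. The forecaster argued that so favourable a transfer between atoms held close should be easy. The alkoxide oxygen O10 was thought to be the strongest driving site, so H9 should be largely on O10 in the transition state. The forecaster reasoned that the developing pyridonate would then pull H2 from the ammonium group. That transfer was thought to be the less advanced one, so H2 should stand closer to N2 or about equally between N2 and O3.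

Both geometries and energies rest on OrbMol v2 (a neural network potential). Barriers start from the starting minimum, in gas-phase electronic energy; in that minimum the molecules form a single complex. The energy balance of the step comes out as a -3.9 kcal/mol reaction energy, between the two end minima, where the products remain together as one complex. For the climb itself the calculation arrives at a 4.4 kcal/mol barrier. The blind guess of 3.0 kcal/mol for the barrier lies 1.4 kcal/mol under the calculated value. The start is one located arrangement of the partners, in one conformer, which need not be the lowest.

The hydrogens come next, and with them the bond figures. Wiberg bond orders were computed with GFN2-xTB. The hydrogen H9 sits on N9 with an N9-H9 distance of 1.04 Å at the path's start. The same atoms then show an N9-H9 separation of 1.09 Å at the saddle and a bond order of 0.71 for N9-H9. The oxygen side of H9 has a bond order of 0.18 for O10-H9. The hydroxyl group that forms on O10 has O10-H9 at 1.00 Å in the path's last minimum. The bond in the making shows O10-H9 measuring 1.50 Å at the transition state. The guess of 1.10 Å for O10-H9 is 0.40 Å shorter than the calculated value.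

Now H2. The ammonium nitrogen N2 holds it with N2-H2 of length 1.06 Å at the path's start. The same two atoms then show N2-H2 measuring 1.34 Å at the saddle and a bond order of 0.39 for N2-H2. N2-H2 at the transition state, 1.34 Å, is longer than N9-H9, 1.09 Å. On the pyridone, the computed structure shows a bond order of 1.31 for O3-C8 at the saddle point. The oxygen O3 and H2 show a bond order of 0.48 for H2-O3. The hydroxyl group on C8 has an H2-O3 separation of 0.99 Å at the path's end. The bond in the making on this side shows an H2-O3 separation of 1.18 Å in the transition state. The guess of 1.35 Å for H2-O3 is 0.17 Å longer than the calculated value. The guess that H2 would lag behind H9 did not hold: at the saddle H2 is already closer to O3, while H9 is still largely on N9. The potential was trained to match ωB97M-V in def2-TZVPD. To match DFT on like steps, the energy of the saddle point was lowered by three tenths of a kcal/mol. Zero-point energy is left out of the electronic energies, and a hydrogen moves in this step. The drawing leaves out a hydrogen bond from a hydroxyl hydrogen of the substrate to O10, present at all three points.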